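At the reactant end there are two separate molecules. One is `C[C-:1]=[NH2+:7]`, a small fragment whose carbon C1 is drawn with a negative formal charge, carries a methyl group and is double-bonded to N7, a nitrogen with two hydrogens and a positive formal charge. The other is `C#C[CH:3](C)O`, a secondary alcohol. Its carbon C3 holds four different things: an ethynyl group, a methyl group, a hydroxyl group and the hydrogen H3.

The product is `C#C[C:3](C)(O)[CH:1](C)[NH2:7]`. Comparing the drawings tells what has to happen. C3-H3 breaks. C1-H3 forms, and C3-C1 forms as well. In effect C1 slots itself in between C3 and its hydrogen. C3 ends up as a carbon without hydrogen, still bearing its ethynyl, methyl and hydroxyl groups, and C1 becomes an ordinary carbon with a methyl group, the former H3 and an amino group. In the drawings C1-N7 drops to a single bond, and the formal charges on C1 and N7 are gone. The three atoms C1, C3 and H3 make up a three-membered ring at the transition state, and the bond to N7 lies outside that ring.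

That leaves several things open. How do the hydrogen transfer and the new carbon-carbon bond relate to each other along the way? Where on the path does the transition state sit? How high is the climb?

To follow this we need a few conventions. To begin with, bond orders are Wiberg bond orders in the IAO basis and charges are IAO charges. On the energy side, what follows is electronic energy at B3LYP-D3(BJ)/def2-SVP in the gas phase wherever nothing else is named, with each barrier counted from the complex of the two partners.

Start with a point on the way up, and look at where H3 stands between its two carbons and at the distance separating C3 from C1. In the calculation, 25% into the stretch of the path in which the bonds change, the electronic energy at B3LYP-D3(BJ)/def2-SVP in the gas phase stands at 16.4 kcal/mol above the complex of the two partners; C1-H3 is 1.75 Å long (bond order 0.13), C3-C1 is 2.79 Å long (0.07), C3-H3 is 1.13 Å long (0.78).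

Next comes the top of the profile. Where is it? On the computed path the transition state comes at 46% of the stretch of the path in which the bonds change, and judged by how far the bond changes have come, the transition state is central. The height of that point is a barrier of 23.9 kcal/mol in electronic energy above the complex of the two partners at B3LYP-D3(BJ)/def2-SVP in the gas phase. An energy evaluation on the same geometries comes to a barrier of 31.5 kcal/mol in electronic energy above the complex of the two partners at ωB97M-V/def2-TZVP//B3LYP-D3(BJ)/def2-SVP in the gas phase.

Now go past the top. The thing to check there is which carbon H3 belongs to, and what the carbon-carbon contact looks like at that same moment. By the computed structures, 75% into the stretch of the path in which the bonds change, the electronic energy at B3LYP-D3(BJ)/def2-SVP in the gas phase stands at 3.8 kcal/mol below the complex of the two partners; C1-H3 is 1.10 Å long (bond order 0.94), C3-C1 is 2.31 Å long (0.52), C3-H3 is 2.61 Å long (0.00).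

The remaining question is the sequence of events. Does anything interrupt the route, such as a resting place between the hydrogen transfer and the carbon-carbon bond? According to the profile, the path has a single stage. As for the sequence within it, along the path C3-C1 lags behind C1-H3, and along the path C3-C1 lags behind C3-H3.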